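`C#[C:3][O:7][CH2:8][O:2]C`

Student: If I only have the drawn structures of this step, how high a barrier and what kind of transition state can I read from them, and what does the calculation then say?

Tutor: Let us begin where a forecaster who saw nothing but the structures began. Its first thought was that this should be an exchange among four atoms in one go. The forecaster pictured a small cyclic arrangement of C3, O7, C8 and O2 at the top of the path. The forecaster reasoned that the orbitals at the four corners would be poorly aligned, and it reasoned that pulling an oxygen away from an alkyne carbon should be costly. As helping features, the forecaster thought of the carbonyl group that appears and of the oxygen lone pairs next to C8. It reasoned that those lone pairs could steady positive character on C8 while the methoxy oxygen departs. The forecaster argued that C3 should accept the incoming oxygen without too great a cost. Weighing these, it expected the hindrances to count for more than the helps in the barrier. On geometry, the forecaster expected the two partial bonds to O2 to be stretched alike. The forecaster assumed that the energies of the two sides would be roughly level, and it judged that the bond changes would be balanced. From that balance the forecaster concluded that the transition state would be central.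

Now the structures themselves, which anyone can read. The reactant is `C#[C:3][O:7][CH2:8][O:2]C`. Here C3 is an alkyne carbon bound to O7, O7 is bound to the methylene carbon C8, and C8 is bound to O2, which carries a methyl group. The products are `[O:7]=[CH2:8]` and `C#[C:3][O:2]C`. So O2-C3 forms, O7-C3 breaks, C8-O2 breaks, and C8-O7 rises to a double bond. The reacting atoms form a ring of four atoms at the transition state.

We can take the calculation one item at a time, starting with geometry. The bond being made is the natural place to look. The optimised saddle point has O2-C3 measuring 1.47 Å at the transition state, against O2-C3 measuring 1.30 Å at the product end of the path. On that distance, the blind forecast of 1.95 Å for O2-C3 at the transition state was 0.48 Å too long. Next comes the bond from the methylene carbon to the methoxy oxygen. It starts with C8-O2 measuring 1.37 Å at the reactant end of the path and the saddle point shows C8-O2 measuring 1.65 Å at the transition state. The forecast of 1.95 Å for C8-O2 was 0.30 Å too long. The remaining breaking bond has O7-C3 measuring 1.30 Å at the reactant end of the path and O7-C3 measuring 1.68 Å at the transition state.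

Lengths tell only part of how far a bond has come, and bond orders speak to the same question. A word on definitions: bond orders are Wiberg bond orders in the IAO basis and charges are IAO charges, at B3LYP-D3(BJ)/def2-SVP. By that count, O2-C3 has made 68% of its change in bond order at the transition state, and O7-C3 has made 55% of its change in bond order. For the methylene end, C8-O2 has made 42% of its change in bond order. The carbonyl bond in the making shows a C8-O7 bond order of 1.22. Over the set, the three forming and breaking bonds have made 55% of their change in bond order on average, and the computed path also carries a synchronicity of 0.88 at the transition state. Regarding where the saddle point lies between the two ends, the blind forecast that the transition state would be central holds: this is a central transition state.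

Only now do we need energies, and a convention for them: unless something else is named, an energy here is an electronic energy at ωB97M-V/def2-TZVP on geometries from B3LYP-D3(BJ)/def2-SVP in the gas phase, and a barrier is counted from the minimum at the reactant end of the path. The two ends of the path are separated by a reaction energy of 12.5 kcal/mol in electronic energy between the minima at the two ends of the path at ωB97M-V/def2-TZVP//B3LYP-D3(BJ)/def2-SVP in the gas phase. At this level of theory, the step is more uphill than the forecaster assumed when it took the two sides to be roughly level. For the climb itself, the three methods can be set side by side: the barrier in electronic energy above the minimum at the reactant end of the path in the gas phase, always with the saddle point and the minima on both sides as optimised at B3LYP-D3(BJ)/def2-SVP, comes to 69.3 kcal/mol at B3LYP-D3(BJ)/def2-SVP, 72.7 kcal/mol at M06-2X/def2-TZVP and 69.8 kcal/mol at ωB97M-V/def2-TZVP. Against that figure, the blind forecast of 58.0 kcal/mol for the barrier in electronic energy above the minimum at the reactant end of the path at ωB97M-V/def2-TZVP//B3LYP-D3(BJ)/def2-SVP in the gas phase was 11.8 kcal/mol too low.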